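`C[N:4]1[C:2](=[O:1])[C:8](=[O:5])[C:3](C(=O)C(F)(F)F)=[C:7]1C(F)(F)F>>C/[N:4]=[C:7](\C(F)(F)F)[C:3](C(=O)C(F)(F)F)=[C:8]=[O:5].[C-:2]#[O+:1]`

`CC(=O)N(C)[C:3]1=[C:7](C(F)(F)F)[N:4](C)[C:2](=[O:1])[C:8]1=O>>CC(=O)N(C)[C:3](/[C:7](C(F)(F)F)=[N:4]/C)=[C:8]=O.[C-:2]#[O+:1]`

The two reactions drawn here belong to one class: read from left to right, each is a loss of carbon monoxide from a pyrrole-2,3-dione to an imidoylketene.

Common to the trifluoroacetyl member and the acetyl(methyl)amino member is a five-membered ring of N4, C2, C8, C3 and C7. N4 carries a methyl group and is bonded to C2 and C7. C2 is a carbonyl carbon bearing O1, and its ring neighbour C8 is another carbonyl carbon. C3 and C7 are joined by the ring's carbon-carbon double bond, and C7 carries a trifluoromethyl group. The same two bonds break in both reactions, N4-C2 and C2-C8, and no new bond forms between separate atoms. C2 departs with O1 as carbon monoxide, and the ring opens to a chain. In that chain N4-C7 rises to a double bond, C3-C7 drops to a single bond, and C8-C3 rises to a double bond; in the carbon monoxide C2-O1 rises to a triple bond. N4 keeps its methyl group, C7 its trifluoromethyl group and C8 its oxygen, so C3 and C8 form the ketene end of the chain.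

The one group that is changed sits on C3. In the trifluoroacetyl member it is bonded to C3 through its carbonyl carbon. In the acetyl(methyl)amino member it is bonded to C3 through a nitrogen that also bears a methyl group and an acetyl group. C3 belongs to neither breaking bond; it stands next to C8, which loses its bond to C2. The group stays on C3 in the product.

Both members' barriers are counted from the reactant at its lowest located minimum; the kind of energy and the medium stay the same throughout: electronic energy, in the gas phase; each structure is the one optimised at B3LYP-D3(BJ)/def2-SVP, whatever the level of its energy; at 1.0 kcal/mol or less a gap counts as too close to call.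

The trifluoroacetyl member's barrier stands at 42.8 kcal/mol and the acetyl(methyl)amino member's at 50.5 kcal/mol at B3LYP/def2-SVP: the trifluoroacetyl member has the lower one, by 7.7 kcal/mol.

At B3LYP-D3(BJ)/def2-SVP the calculation gives 42.3 kcal/mol for the trifluoroacetyl member and 49.8 kcal/mol for the acetyl(methyl)amino member; the gap is 7.5 kcal/mol, and the lower barrier is the trifluoroacetyl member's.

The trifluoroacetyl member's barrier moves by -0.5 kcal/mol from B3LYP/def2-SVP to B3LYP-D3(BJ)/def2-SVP, the acetyl(methyl)amino member's by -0.7 kcal/mol; the gap between the two, counted as the acetyl(methyl)amino member's barrier less the trifluoroacetyl member's, changes from +7.7 kcal/mol to +7.5 kcal/mol, by 0.2 kcal/mol.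

Among 202 counted pairs that 139 reactions of the class form, the median size of a barrier's move is 0.6 kcal/mol, that of a gap's move 0.2 kcal/mol; 0.3 kcal/mol or less holds for eight of ten gaps; where the gap is called at B3LYP/def2-SVP, in 143 pairs, the order holds at B3LYP-D3(BJ)/def2-SVP in 136, turns in none and is too close to call in 7; the count holds this pair too.

Should a further pair of this class come up, the estimate of the gap at B3LYP-D3(BJ)/def2-SVP is the gap at B3LYP/def2-SVP, to within 0.3 kcal/mol in eight cases of ten; a barrier by itself moves by 0.6 kcal/mol in the median, at least twice as far as a gap (0.2 kcal/mol); none of these numbers says how accurate either level is.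

For this pair the gap's move is 0.2 kcal/mol: within the 0.3 kcal/mol of eight in ten; the trifluoroacetyl member has the lower barrier at B3LYP/def2-SVP and at B3LYP-D3(BJ)/def2-SVP alike: the order holds.

How often such an estimate holds was counted on some computed cases of the class; for further cases it may hold less often.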